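Two new bonds have to be made in `[CH2:4]=[O+:9][O-:6].O=C1CC[CH:3]=[C:8]1Br>>O=C1CC[C@H:3]2[CH2:4][O:9][O:6][C@@:8]12Br`: C4-C3 and O6-C8. No bond breaks as drawn: C4-O9 drops to a single bond, and C3-C8 drops to a single bond. The step drawn here, read from left to right, is a 1,3-dipolar cycloaddition of a carbonyl oxide to an alkene.

The carbonyl oxide `[CH2:4]=[O+:9][O-:6]` is a chain of three heavy atoms. C4 is a methylene end carrying two hydrogens, and a double bond joins it to O9. O9 stands in the middle of the chain, bears the formal positive charge and is singly bonded to O6, which bears the formal negative charge. C4 and O6 are thus the two ends of the chain, and these are the atoms that take up new partners.

The alkene `O=C1CC[CH:3]=[C:8]1Br` is a ring of five carbons that contains a ketone, and its double bond C3-C8 lies inside that ring. C3 carries one hydrogen and is joined to a ring methylene. C8 carries a bromine atom and is joined to the carbonyl carbon. The two alkene carbons therefore differ in what they carry, and the drawn product has the methylene end on C3 and the terminal oxygen on C8.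

The product `O=C1CC[C@H:3]2[CH2:4][O:9][O:6][C@@:8]12Br` holds a new ring of five atoms, running C3, C4, O9, O6, C8, and this ring shares the bond between C3 and C8 with the carbocycle. The two oxygens remain bonded to each other inside the new ring, and the formal charges of the carbonyl oxide are gone. In the product, C3 carries its hydrogen, the ring methylene, C4 and C8. C8 carries no hydrogen: its four neighbours are bromine, O6, C3 and the carbonyl carbon. Both of these carbons are stereocentres, drawn with a defined configuration. The ketone group and the two ring methylenes stay as they were, and the bromine stays on C8 in the same step. The transition state of this step has the exo shape.

Energies are electronic, at B3LYP-D3(BJ)/def2-SVP in the gas phase, counted from the complex of the two partners; how far a bond has come means the share made of its change in Wiberg bond order between the path's two ends. The step has a barrier of 9.0 kcal/mol and a reaction energy of -48.2 kcal/mol. The saddle point in numbers: C4-C3 2.31 Å (bond order 0.27) and O6-C8 2.45 Å (bond order 0.16). 22%: so far, on the mean, the two forming bonds have come at the saddle point; over 97 steps of the class, computed alike, the median is 21%, and the middle eight tenths run from 17% to 27%: this step lies inside that span. Cut in two at their median reaction energy, -52.6 kcal/mol, these steps part so: the more downhill half has its saddle points at a median of 20%, the other half at 25%: in this class the bonds have come less far at the saddle points of the more downhill steps; this step is of the less downhill half. Three classes, computed alike and ordered by their median reaction energies, each with that median and, behind it, the median of how far the bonds have come at its saddle points: this step's class, 97 steps: -52.6 kcal/mol, 21%; a 1,3-dipolar cycloaddition of a diazo compound to an imine, 60 steps: -14.4 kcal/mol, 38%; a [2+2] cycloreversion of a 4-alkylidene beta-lactone to two ketenes, 54 steps: +24.5 kcal/mol, 57%. Eight of ten or more of the steps of this step's class keep within 6 points of its median; allow for as much on a next step of the class; less far the more downhill that next step is.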